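`C/[C:8]([CH3:6])=[C:3](\C)[C:4](c1c(F)c(F)c(F)c(F)c1F)=[O:7]`

One bond has to be made, H6-O7, and one has to be broken, H6-C6, in this reaction: `C/[C:8]([CH3:6])=[C:3](\C)[C:4](c1c(F)c(F)c(F)c(F)c1F)=[O:7]>>C[C:8](=[CH2:6])/[C:3](C)=[C:4](/c1c(F)c(F)c(F)c(F)c1F)[OH:7]`. Start with the left side. C4 carries the oxygen O7 and a benzene ring with five fluorine atoms, and it is joined to C3. C3 is double-bonded to C8, and C8 carries the methyl group of C6, which holds H6. On the right side, the former H6 sits on O7. C6-C8 rises to a double bond and C3-C4 rises to a double bond, while C8-C3 and C4-O7 each drop to a single bond.

As drawn, from left to right, this step is a [1,5] sigmatropic shift of hydrogen from a methyl group, cis to the carbonyl group, to the oxygen of an enone or enal, giving a dienol.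

The saddle point and the minima on both sides were optimised at B3LYP-D3(BJ)/def2-SVP, in the gas phase. Every other level here is a single point on those geometries. How high is the barrier to carrying H6 across to O7, and how far does that number differ from level to level? What separates the dienol from the enone?

One convention comes before any energy: unless something else is named, an energy here is an electronic energy at B3LYP-D3(BJ)/def2-SVP in the gas phase and a barrier is counted from the reactant at its lowest located minimum.

Take the shifts, beginning with a change of basis set. With B3LYP-D3(BJ)/def2-SVP as the reference, B3LYP/6-31G(d)//B3LYP-D3(BJ)/def2-SVP gives a barrier, counted from the reactant at its lowest located minimum, that is 4.2 kcal/mol higher, in electronic energy in the gas phase (this shift includes the effect of dropping the dispersion correction). The next level keeps that basis set and carries the dispersion term. With B3LYP-D3(BJ)/def2-SVP as the reference, B3LYP-D3(BJ)/6-31G(d)//B3LYP-D3(BJ)/def2-SVP gives a barrier, counted from the reactant at its lowest located minimum, that is 3.9 kcal/mol higher, in electronic energy in the gas phase. The last level has another functional and another basis set. With B3LYP-D3(BJ)/def2-SVP as the reference, PBE0-D3(BJ)/def2-TZVP//B3LYP-D3(BJ)/def2-SVP moves the barrier, counted from the reactant at its lowest located minimum, by no more than 0.9 kcal/mol, in electronic energy in the gas phase: the two values count as about the same.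

Now the barriers themselves, beginning at the level of the geometry, where this hydrogen transfer has a 26.0 kcal/mol barrier in electronic energy above the reactant at its lowest located minimum at B3LYP-D3(BJ)/def2-SVP in the gas phase. The same saddle point carries a 30.2 kcal/mol barrier in electronic energy above the reactant at its lowest located minimum at B3LYP/6-31G(d)//B3LYP-D3(BJ)/def2-SVP in the gas phase. Next comes a 29.9 kcal/mol barrier in electronic energy above the reactant at its lowest located minimum at B3LYP-D3(BJ)/6-31G(d)//B3LYP-D3(BJ)/def2-SVP in the gas phase. The last entry for this saddle point is a 25.1 kcal/mol barrier in electronic energy above the reactant at its lowest located minimum at PBE0-D3(BJ)/def2-TZVP//B3LYP-D3(BJ)/def2-SVP in the gas phase.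

The two ends of the step come next, in the same sequence of levels. The enone and the dienol are separated by a reaction energy of 9.1 kcal/mol in electronic energy between the reactant and the product, each at its lowest located minimum at B3LYP-D3(BJ)/def2-SVP in the gas phase. The first single point puts the pair at a reaction energy of 13.5 kcal/mol in electronic energy between the reactant and the product, each at its lowest located minimum at B3LYP/6-31G(d)//B3LYP-D3(BJ)/def2-SVP in the gas phase. The second has a reaction energy of 13.2 kcal/mol in electronic energy between the reactant and the product, each at its lowest located minimum at B3LYP-D3(BJ)/6-31G(d)//B3LYP-D3(BJ)/def2-SVP in the gas phase. The third has a reaction energy of 7.4 kcal/mol in electronic energy between the reactant and the product, each at its lowest located minimum at PBE0-D3(BJ)/def2-TZVP//B3LYP-D3(BJ)/def2-SVP in the gas phase.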